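In `C[C@H:7]1[O:2][CH:9]=[C:4]1Cl>>C/[CH:7]=[C:4](\Cl)[CH:9]=[O:2]`, the one bond to be broken is O2-C7. No bond is made between atoms that start out unbonded: the bonds to be made up are double bonds, as O2-C9 rises to a double bond and C4-C7 rises to a double bond, while C9-C4 drops to a single bond.

As drawn, from left to right, this step is a four-electron ring opening of a 2H-oxete.

What does the reactant look like? It is a four-membered ring of C7, O2, C9 and C4. The oxygen O2 links C7 to C9, and C4 closes the ring by its bond to C7. The one double bond of the ring lies between C9 and C4.

What sits at each reacting atom? C7 is the saturated ring carbon: it carries a methyl group and one hydrogen, and it is a stereocentre with its configuration drawn. C4 carries a chlorine and no hydrogen. C9 carries one hydrogen. O2 carries nothing beyond its two ring bonds. Neither side of the reaction as drawn has a formal charge.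

How much of the ring takes part? All four ring bonds stand among the changes, and each ring atom is a reacting atom. The methyl group stays on C7 and the chlorine stays on C4, and neither of those two bonds is among the changes.

What is new in the product? The ring is gone, and an open chain stands in its place. C9 is now an aldehyde carbon, with O2 as its carbonyl oxygen. C4 and C7 now form an alkene, with the chlorine on C4 and the methyl group and a hydrogen on C7, and the stereocentre is lost.

Counted from the reactant at its lowest located minimum; in this class one molecule passes through the saddle point; all at B3LYP-D3(BJ)/def2-SVP, geometries and harmonic frequencies too, as an ideal gas at 298.15 K and 1 atm. From electronic to Gibbs free energy a barrier adds three changes: zero-point energy, thermal enthalpy, and entropy times minus the temperature. This reaction's barrier: 23.3 kcal/mol in electronic energy, 21.0 kcal/mol in free energy; the correction is -2.3 kcal/mol. The entropy term alone comes to -0.6 kcal/mol: a single molecule keeps its translation and nearly all its rotation on the way to the saddle point. 212 reactions counted for the class: a median correction of -1.9 kcal/mol, four in five between -2.6 kcal/mol and -1.0 kcal/mol; here it lies inside that range. Taking 1.9 kcal/mol off the electronic barrier of each of these reactions gave the one in free energy to within 0.9 kcal/mol in at least four cases in five: the margin to keep. For this reaction the median correction gives 21.4 kcal/mol, the computed barrier 21.0 kcal/mol: a gap of 0.4 kcal/mol, inside the margin.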